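Let us begin with what the forecaster could see: the drawn structures, the bonds that change, the level and the medium, and no computed number of any kind. The step on our board is `C[Se@@:2](=[O:9])[CH:6]1CC(C#N)(C#N)[CH2:1]1>>C[Se:2][OH:9].N#CC1(C#N)C[CH:6]=[CH:1]1`. As drawn, from left to right, this step is a selenoxide syn elimination. Reading the drawing, we see that Se2 carries a methyl group and the oxygen O9, and that it is bonded to C6 of a four-membered ring. C1 is the ring neighbour of C6 and holds H1, and the ring carbon on the other side of C1 bears two cyano groups. H1-O9 forms, while H1-C1 and C6-Se2 break. In the same step C1-C6 rises to a double bond and Se2-O9 drops to a single bond.

The forecaster reasoned that O9 would reach over to H1 in one intramolecular move. The forecaster thought the barrier would depend on alignment and on what the product ring carries. The forecaster assumed that the selenium group and H1 would sit on one face of the small ring. That arrangement should lock the two breaking bonds into good alignment, and no conformational penalty would have to be paid. A double bond inside a four-membered ring should push the barrier up. The forecaster thought the two cyano groups would make H1 slightly more willing to leave toward O9. The forecaster judged these effects against each other and arrived at a figure for the barrier.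

For the transition state, the forecaster pictured the hydrogen roughly midway in its transfer. H1-C1 would be stretched past its normal length but unbroken, and H1-O9 should already be substantially formed. The forecaster guessed a length for each of these two bonds. The forecaster concluded that the transition state would stand in the middle of the path.

Now we go to the calculation, and we begin at the hydrogen. The path opens with H1-C1 at 1.10 Å at the reactant end of the path and arrives at H1-C1 at 1.40 Å at the transition state. The forecast of 1.36 Å for H1-C1 proved 0.04 Å too short, which counts as a hit. On the oxygen side, the path closes with H1-O9 at 0.97 Å at the product end of the path, and the saddle point has H1-O9 at 1.21 Å at the transition state. Concerning that distance, the forecast of 1.24 Å for H1-O9 proved 0.03 Å too long, which counts as a hit. At selenium, the optimised structures have C6-Se2 at 1.99 Å at the reactant end of the path and C6-Se2 at 2.39 Å at the transition state. The reacting atoms form a ring of five atoms, and it carries an angle H1-C1-C6-Se2 of -4° at the transition state.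

Lengths alone leave open how far each bond has come, so we need a measure for that. Charges are IAO charges and bond orders are Wiberg bond orders in the IAO basis, at B3LYP-D3(BJ)/def2-SVP. The saddle point has H1-C1 with a bond order of 0.42 at the transition state and H1-O9 with a bond order of 0.47. The bond order of H1-C1 at the transition state, 0.42, is smaller than that of C6-Se2, 0.50. Elsewhere in the reacting ring we find C1-C6 with a bond order of 1.30 at the transition state and Se2-O9 with a bond order of 1.07. Let us put these on a common scale. H1-C1 stands at 55% of its change in bond order, and H1-O9 stands at 54% of its change in bond order. At the transition state, H1-C1 and H1-O9 are about equally far along, and along the path H1-C1 and H1-O9 change together. C6-Se2 stands at 40% of its change in bond order at the transition state, and H1-C1 is further along than C6-Se2 at the transition state. The path has a single stage. On average the three forming and breaking bonds stand at 50% of their change in bond order at the transition state. The blind forecast that the transition state would be central holds: this is a central transition state.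

We can also write the charges on the board, each atom beside itself. At selenium we compare Se2 with a charge of 1.10 e at the reactant end of the path with Se2 with a charge of 0.76 e at the transition state. At the oxygen we set O9 with a charge of -0.87 e at the reactant end of the path beside O9 with a charge of -0.69 e at the transition state. At the ring carbon that parts from selenium we have C6 with a charge of -0.27 e at the reactant end of the path and C6 with a charge of -0.14 e at the transition state.

That leaves the energies. What follows is free energy (harmonic, 1 atm) at ωB97M-V/def2-TZVP on geometries from B3LYP-D3(BJ)/def2-SVP in the gas phase, with each barrier counted from the minimum at the reactant end of the path, wherever nothing else is named. For the overall balance of the step, the calculation has a reaction energy that comes to 0.8 kcal/mol in free energy (harmonic, 1 atm) between the minima at the two ends of the path at ωB97M-V/def2-TZVP//B3LYP-D3(BJ)/def2-SVP in the gas phase. How high is the climb? It comes out as a barrier of 23.7 kcal/mol in free energy (harmonic, 1 atm) above the minimum at the reactant end of the path at ωB97M-V/def2-TZVP//B3LYP-D3(BJ)/def2-SVP in the gas phase. The blind forecast of 24.0 kcal/mol for the barrier in free energy (harmonic, 1 atm) above the minimum at the reactant end of the path at ωB97M-V/def2-TZVP//B3LYP-D3(BJ)/def2-SVP in the gas phase proved 0.3 kcal/mol too high, which counts as a hit.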